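On the board we have a six-membered ring with a trimethylsiloxy group on one of its alkene carbons, and the step we want to think through is `C[Si](C)(C)O[C:1]1=[CH:5][CH2:7][O:3][S@@:8](=O)[CH2:9]1>>C[Si](C)(C)O[C:1]([CH:5]=[CH2:7])=[CH2:9].O=[S:8]=[O:3]`. We count the ring atoms as C1, C5, C7, O3, S8 and C9. C1 carries the siloxy group and a double bond to C5. C7 is a methylene bound to O3, and C9 is a methylene bound to S8. S8 also carries an oxygen outside the ring. Going from left to right, we see two bonds break, C9-S8 and C7-O3. C1-C5 drops to a single bond, while C9-C1 and C5-C7 each rise to a double bond. O3-S8 rises to a double bond as well.

The step drawn here, read from left to right, is a retro-hetero-Diels-Alder loss of sulfur dioxide from a sultine to a diene.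

What should we expect from the drawing alone? The forecaster reasoned that the carbon-sulfur and carbon-oxygen bonds should be weak next to the carbon-carbon bonds of a normal cycloadduct. It thought the siloxy group would ease the climb by stabilising positive character on the carbon framework. The forecaster argued that cleaving one molecule into two should cost energy when no entropy is counted. It judged that the new conjugation and the strong sulfur-oxygen double bond would only partly repay that cost.

Before we write any energy on the board, we fix our convention. Unless something else is named, an energy here is an electronic energy at ωB97M-V/def2-TZVP on geometries from B3LYP-D3(BJ)/def2-SVP in the gas phase, and a barrier is counted from the reactant at its lowest located minimum. The transition state computed for this step is the exo one; the endo one lies lower in energy.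

Now for the climb itself. The calculation gives a barrier of 22.7 kcal/mol in electronic energy above the reactant at its lowest located minimum at ωB97M-V/def2-TZVP//B3LYP-D3(BJ)/def2-SVP in the gas phase. Turning to the height of the saddle point, the blind forecast of 21.0 kcal/mol for the barrier in electronic energy above the reactant at its lowest located minimum at ωB97M-V/def2-TZVP//B3LYP-D3(BJ)/def2-SVP in the gas phase lies 1.7 kcal/mol under the calculated value and counts as a hit.

That is the bare electronic number, and we can now go through the other kinds of energy. Zero-point energy is the vibrational energy that a molecule keeps even in its lowest vibrational state. With that term included, we write a barrier of 20.9 kcal/mol in electronic energy with zero-point energy above the reactant at its lowest located minimum at ωB97M-V/def2-TZVP//B3LYP-D3(BJ)/def2-SVP in the gas phase. Enthalpy comes next, with a barrier of 21.1 kcal/mol in enthalpy above the reactant at its lowest located minimum at ωB97M-V/def2-TZVP//B3LYP-D3(BJ)/def2-SVP in the gas phase. For free energy in the harmonic treatment we have a barrier of 21.2 kcal/mol in free energy (harmonic, 1 atm) above the reactant at its lowest located minimum at ωB97M-V/def2-TZVP//B3LYP-D3(BJ)/def2-SVP in the gas phase. Changing the standard state, we write a barrier of 21.2 kcal/mol in free energy (harmonic, 1 M) above the reactant at its lowest located minimum at ωB97M-V/def2-TZVP//B3LYP-D3(BJ)/def2-SVP in the gas phase. We then treat the low modes differently and arrive at a barrier of 20.9 kcal/mol in free energy (low modes after Grimme, 1 atm) above the reactant at its lowest located minimum at ωB97M-V/def2-TZVP//B3LYP-D3(BJ)/def2-SVP in the gas phase. The final line in this series is a barrier of 20.9 kcal/mol in free energy (low modes after Grimme, 1 M) above the reactant at its lowest located minimum at ωB97M-V/def2-TZVP//B3LYP-D3(BJ)/def2-SVP in the gas phase.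

From where have we been counting? Every barrier so far starts from the reactant at its lowest located minimum. The reactant end of the path is a starting point of its own, and from there we find a barrier of 19.9 kcal/mol in electronic energy above the minimum at the reactant end of the path at ωB97M-V/def2-TZVP//B3LYP-D3(BJ)/def2-SVP in the gas phase.

Where does the step lead? We note a reaction energy of 3.7 kcal/mol in electronic energy between the minima at the two ends of the path at ωB97M-V/def2-TZVP//B3LYP-D3(BJ)/def2-SVP in the gas phase. We also have a reaction energy of 2.1 kcal/mol in electronic energy between the minima at the two ends of the path at B3LYP-D3(BJ)/def2-SVP in the gas phase. The calculation adds a reaction energy of 9.1 kcal/mol in electronic energy between the separate, relaxed molecules of the two sides at ωB97M-V/def2-TZVP//B3LYP-D3(BJ)/def2-SVP in the gas phase. As for where the step ends, the blind forecast of 9.0 kcal/mol for the reaction energy in electronic energy between the separate, relaxed molecules of the two sides at ωB97M-V/def2-TZVP//B3LYP-D3(BJ)/def2-SVP in the gas phase lies 0.1 kcal/mol under the calculated value and counts as a hit.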